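Take the two molecules at the reactant end of the path, each as drawn: `COC(=O)C[C:9]#[N+:7][S-:2]` and `C[C:8]#[C:6]C=O`. The whole step is drawn as `COC(=O)C[C:9]#[N+:7][S-:2].C[C:8]#[C:6]C=O>>COC(=O)C[c:9]1[n:7][s:2][c:6](C=O)[c:8]1C`.

Start with the connections, the way you would with any pair on a sketch pad. On the left, a methyl ester sits on a methylene group, and that methylene sits on C9. C9 is triple-bonded to N7, which carries the formal plus charge. S2 stands at the end of the chain and carries the formal minus charge. On the right is a small molecule: C8 carries a methyl group, C6 carries the aldehyde group, and a triple bond joins C8 to C6.

The product as drawn holds a five-membered ring with nitrogen and sulfur side by side, and no formal charges remain. Reading across the arrow, two bonds form: C9-C8 and S2-C6. C9-N7 and C8-C6 start out as triple bonds and end up as ring bonds. C8 keeps its methyl group and C6 keeps the aldehyde group, so the aldehyde ends up on the ring carbon joined to sulfur. The ester side chain stays on C9.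

As drawn, from left to right, this step is a 1,3-dipolar cycloaddition of a nitrile sulfide to an alkyne.

To put numbers on this pair, note that the level is B3LYP-D3(BJ)/def2-SVP in the gas phase and the energies are given in electronic energy, unless something else is named; a barrier is counted from the complex of the two partners. Note also that by bond order is meant the Wiberg bond order in the IAO basis, by charge the IAO charge.

Where on the path does the transition state lie? The transition state comes at 24% of the stretch of the path in which the bonds change. The atoms to watch there are C9 and C8 on one new bond, S2 and C6 on the other. At 24% of the stretch of the path in which the bonds change the electronic energy at B3LYP-D3(BJ)/def2-SVP in the gas phase is 16.9 kcal/mol above the complex of the two partners, with C9-C8 at 2.50 Å (bond order 0.17), S2-C6 at 2.62 Å (0.21).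

How high is that climb? The calculation finds a barrier in electronic energy above the complex of the two partners at B3LYP-D3(BJ)/def2-SVP in the gas phase that comes to 16.9 kcal/mol. Right beside it stands a barrier in electronic energy above the complex of the two partners at ωB97M-V/def2-TZVP//B3LYP-D3(BJ)/def2-SVP in the gas phase that comes to 19.5 kcal/mol.

And how far have the bond changes come at that saddle point? Judged by how far the bond changes have come, the transition state is early.

Do the two new bonds change together, or one after the other? S2-C6 and C9-C8 are about equally far along at the transition state.

At which place in the stretch is each new bond half changed? C9-C8 is half changed at 54% of the stretch of the path in which the bonds change, and S2-C6 is half changed at 53% of that stretch.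

In how many stages does the path run? The path runs in one stage.

Now look at C9-C8 and S2-C6 once more, past the top of the climb. At 51% of the stretch of the path in which the bonds change the electronic energy at B3LYP-D3(BJ)/def2-SVP in the gas phase is 5.8 kcal/mol above the complex of the two partners, with C9-C8 at 2.08 Å (bond order 0.57), S2-C6 at 2.39 Å (0.55). The point at 51% of that stretch is not the path's end: its energy stands 78.0 kcal/mol above the minimum at the product end of the path. For the step as a whole, the calculation has a reaction energy of -72.2 kcal/mol in electronic energy between the minima at the two ends of the path at B3LYP-D3(BJ)/def2-SVP in the gas phase. This step's reaction energy is better taken from ωB97M-V/def2-TZVP, which on the same geometries gives -80.1 kcal/mol.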